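`O=[C:3]1[CH2:5][CH:2]=[C:1](F)[CH2:4][O:9]1`

Two bonds have to break in this step, C5-C3 and C4-O9, and no pair of atoms that starts out unbonded ends up bonded. What is made instead is bond order between atoms already joined: C5-C2 rises to a double bond, C1-C4 rises to a double bond, and O9-C3 rises to a double bond, while C2-C1 drops to a single bond. The ring of `O=[C:3]1[CH2:5][CH:2]=[C:1](F)[CH2:4][O:9]1` has six atoms. The step opens that ring at two places. One fragment is carbon dioxide, `O=[C:3]=[O:9]`, made of C3, O9 and the carbonyl oxygen. The other is the diene `[CH2:5]=[CH:2][C:1](=[CH2:4])F`, a chain of four carbons in which the fluorine stays on C1.

Two questions are open from the structures alone. How high does the saddle point of this change stand above the reactant? And when one figure is quoted as the barrier, what exactly does it refer to, given that several kinds of energy can be attached to one and the same saddle point?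

For what comes next, the level is ωB97M-V/def2-TZVP//B3LYP-D3(BJ)/def2-SVP in the gas phase and the energies are given in electronic energy, unless something else is named; a barrier is counted from the reactant at its lowest located minimum. The bare electronic energy is the starting point of the series, and the calculation finds a barrier of 48.3 kcal/mol in electronic energy above the reactant at its lowest located minimum at ωB97M-V/def2-TZVP//B3LYP-D3(BJ)/def2-SVP in the gas phase.

Zero-point vibration is the next term to bring in. Going from electronic energy to electronic energy with zero-point energy at B3LYP-D3(BJ)/def2-SVP in the gas phase lowers the barrier, counted from the reactant at its lowest located minimum, by 2.5 kcal/mol. That places the step at a barrier of 45.8 kcal/mol in electronic energy with zero-point energy above the reactant at its lowest located minimum at ωB97M-V/def2-TZVP//B3LYP-D3(BJ)/def2-SVP in the gas phase.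

Enthalpy is the next kind of energy along the series. Quoted in this kind of energy, the step has a barrier of 45.8 kcal/mol in enthalpy above the reactant at its lowest located minimum at ωB97M-V/def2-TZVP//B3LYP-D3(BJ)/def2-SVP in the gas phase.

Free energy comes next, first with every vibration treated as harmonic. Here the step stands at a barrier of 46.7 kcal/mol in free energy (harmonic, 1 atm) above the reactant at its lowest located minimum at ωB97M-V/def2-TZVP//B3LYP-D3(BJ)/def2-SVP in the gas phase.

The harmonic picture can be replaced for the soft vibrations. The treatment of low modes after Grimme gives each vibration an entropy between that of a harmonic oscillator and that of a free rotor, closer to the rotor the softer the vibration, and it keeps zero-point energy and enthalpy harmonic. With this treatment the step has a barrier of 46.1 kcal/mol in free energy (low modes after Grimme, 1 atm) above the reactant at its lowest located minimum at ωB97M-V/def2-TZVP//B3LYP-D3(BJ)/def2-SVP in the gas phase.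

The standard state is the remaining choice in the series. Taken at the molar standard state, the harmonic treatment gives a barrier of 46.7 kcal/mol in free energy (harmonic, 1 M) above the reactant at its lowest located minimum at ωB97M-V/def2-TZVP//B3LYP-D3(BJ)/def2-SVP in the gas phase. For the same standard state, the treatment of low modes gives a barrier of 46.1 kcal/mol in free energy (low modes after Grimme, 1 M) above the reactant at its lowest located minimum at ωB97M-V/def2-TZVP//B3LYP-D3(BJ)/def2-SVP in the gas phase.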